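The bonds change inside a ring of four atoms. In `C=C1[CH-:6][C:3](=[CH2:4])[NH2+:5]1` that ring holds the nitrogen N5, which bears a positive formal charge and two hydrogens, the carbon C3, the carbon C6, which bears a negative formal charge and one hydrogen, and one further carbon that carries a methylene group of its own. C3 is joined to N5 and to C6 within the ring, and outside the ring it holds the methylene carbon C4 by a double bond.

What has to happen to reach `C=C([CH:6]=[C:3]=[CH2:4])[NH2:5]`? C3-N5 breaks, and with it the ring opens. C3-C6 rises to a double bond. In the drawn product C3 then stands in the middle of two double bonds in a row, one to C6 and one to C4, while N5 remains on the other ring carbon as an uncharged amino group. Both formal charges are gone.

Three questions are open. How does the length of C3-N5 go with the energy along the way? Where on the path does the transition state lie? How high is the barrier?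

Two conventions are needed for what comes next. For the energies, the level is B3LYP-D3(BJ)/def2-SVP in the gas phase and the energies are given in electronic energy, unless something else is named; a barrier is counted from the minimum at the reactant end of the path. For the bonds, bond orders are Wiberg bond orders in the IAO basis.

Where does the ring bond stand near the reactant end? The thing to look at is the distance between C3 and N5, and the calculation gives that at 4% of the stretch of the path in which the bonds change the electronic energy at B3LYP-D3(BJ)/def2-SVP in the gas phase is 3.6 kcal/mol above the minimum at the reactant end of the path, with C3-N5 at 1.62 Å (bond order 0.82).

Does the path go through one stage or through several? According to the calculation, the path has a single stage.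

Where is the top of the path? The calculation finds that the transition state comes at 32% of the stretch of the path in which the bonds change, and judged by how far the bond changes have come, the transition state is early.

How far along is the ring bond when its change is measured by bond order? The calculation gives that C3-N5 is half changed at 42% of the stretch of the path in which the bonds change.

What does the molecule look like past the top? Again the distance between C3 and N5 is the thing to watch, now with the four atoms on the way to an open chain. The calculation gives that at 51% of the stretch of the path in which the bonds change the electronic energy at B3LYP-D3(BJ)/def2-SVP in the gas phase is 5.8 kcal/mol above the minimum at the reactant end of the path, with C3-N5 at 1.97 Å (bond order 0.34).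

How high, then, is the top itself? Along the path the calculation gives a barrier of 8.8 kcal/mol in electronic energy above the minimum at the reactant end of the path at B3LYP-D3(BJ)/def2-SVP in the gas phase. With single-point energies on the same geometries it gives a barrier of 9.9 kcal/mol in electronic energy above the minimum at the reactant end of the path at ωB97M-V/def2-TZVP//B3LYP-D3(BJ)/def2-SVP in the gas phase.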